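Start with what sits on the ring, and you can see all of it in `CCC(=O)[C:6]1=[C:5](Cl)[CH2:1][S:3](=O)(=O)[CH2:2]1>>CCC(=O)[C:6]([C:5](Cl)=[CH2:1])=[CH2:2].O=[S:3]=O`. Chlorine sits on C5 and a propanoyl group on C6, while C1 and C2 are plain methylene carbons, each bonded to S3, which carries two oxygens. So what has to change? C1-S3 and C2-S3 break, C1-C5 and C6-C2 rise to double bonds, and C5-C6 drops to a single bond. The step drawn here, read from left to right, is a cheletropic loss of sulfur dioxide from a 3-sulfolene to a diene.

What would you expect from the structures alone? The forecaster reasoned that two strong carbon-sulfur bonds would have to be largely broken before the developing conjugation paid anything back. It expected the chlorine and the propanoyl group to lower the barrier slightly against the unsubstituted parent. And the energy of the whole step? The forecaster argued that splitting one molecule into two would cost bond energy. It expected the diene conjugation and the stable sulfur-oxygen bonds to recover that cost only in part. The forecaster concluded that the step should be uphill in electronic energy.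

You need a convention before any number: barriers are counted from the reactant at its lowest located minimum; unless something else is named they are given in electronic energy, in the gas phase, at ωB97M-V/def2-TZVP//B3LYP-D3(BJ)/def2-SVP. How high is the saddle point, then? The step faces a barrier of 34.8 kcal/mol in electronic energy above the reactant at its lowest located minimum at ωB97M-V/def2-TZVP//B3LYP-D3(BJ)/def2-SVP in the gas phase. The blind forecast of 36.0 kcal/mol for the barrier in electronic energy above the reactant at its lowest located minimum at ωB97M-V/def2-TZVP//B3LYP-D3(BJ)/def2-SVP in the gas phase lies 1.2 kcal/mol over the calculated value and counts as a hit.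

Now walk through the kinds of energy. Zero-point energy is the vibrational energy that a molecule keeps even in its lowest state. Include it and you reach a barrier of 32.0 kcal/mol in electronic energy with zero-point energy above the reactant at its lowest located minimum at ωB97M-V/def2-TZVP//B3LYP-D3(BJ)/def2-SVP in the gas phase. Next you have a barrier of 32.6 kcal/mol in enthalpy above the reactant at its lowest located minimum at ωB97M-V/def2-TZVP//B3LYP-D3(BJ)/def2-SVP in the gas phase. Then comes a barrier of 30.6 kcal/mol in free energy (harmonic, 1 atm) above the reactant at its lowest located minimum at ωB97M-V/def2-TZVP//B3LYP-D3(BJ)/def2-SVP in the gas phase. Beside it stands a barrier of 31.2 kcal/mol in free energy (low modes after Grimme, 1 atm) above the reactant at its lowest located minimum at ωB97M-V/def2-TZVP//B3LYP-D3(BJ)/def2-SVP in the gas phase. What about the standard state? You read a barrier of 30.6 kcal/mol in free energy (harmonic, 1 M) above the reactant at its lowest located minimum at ωB97M-V/def2-TZVP//B3LYP-D3(BJ)/def2-SVP in the gas phase. The other treatment gives a barrier of 31.2 kcal/mol in free energy (low modes after Grimme, 1 M) above the reactant at its lowest located minimum at ωB97M-V/def2-TZVP//B3LYP-D3(BJ)/def2-SVP in the gas phase.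

Now keep the structures and swap the functional: what happens to the barrier? Keeping the structures of the saddle point and of the minima on both sides as B3LYP-D3(BJ)/def2-SVP gave them, the barrier in electronic energy above the reactant at its lowest located minimum in the gas phase is 21.6 kcal/mol at B3LYP-D3(BJ)/def2-SVP, 31.4 kcal/mol at M06-2X/6-31G(d), 34.5 kcal/mol at PBE0-D3(BJ)/def2-TZVP, 30.0 kcal/mol at ωB97X-D/def2-SVP and 34.8 kcal/mol at ωB97M-V/def2-TZVP. Take the comparisons one at a time. Going from B3LYP-D3(BJ)/def2-SVP to M06-2X/6-31G(d)//B3LYP-D3(BJ)/def2-SVP, in electronic energy in the gas phase, raises the barrier, counted from the reactant at its lowest located minimum, by 9.8 kcal/mol. In the same way, going from B3LYP-D3(BJ)/def2-SVP to ωB97X-D/def2-SVP//B3LYP-D3(BJ)/def2-SVP, in electronic energy in the gas phase, raises the barrier, counted from the reactant at its lowest located minimum, by 8.4 kcal/mol. For the third comparison, going from B3LYP-D3(BJ)/def2-SVP to PBE0-D3(BJ)/def2-TZVP//B3LYP-D3(BJ)/def2-SVP, in electronic energy in the gas phase, raises the barrier, counted from the reactant at its lowest located minimum, by 12.9 kcal/mol.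

Finally, where does the step lead? The path closes on a reaction energy in electronic energy between the minima at the two ends of the path at ωB97M-V/def2-TZVP//B3LYP-D3(BJ)/def2-SVP in the gas phase that comes to 12.9 kcal/mol. Beside it you can set a reaction energy in electronic energy between the minima at the two ends of the path at B3LYP-D3(BJ)/def2-SVP in the gas phase that comes to 1.5 kcal/mol. The final number for you is a reaction energy in electronic energy between the separate, relaxed molecules of the two sides at ωB97M-V/def2-TZVP//B3LYP-D3(BJ)/def2-SVP in the gas phase that comes to 16.8 kcal/mol. On that quantity, the blind forecast of 15.0 kcal/mol for the reaction energy in electronic energy between the separate, relaxed molecules of the two sides at ωB97M-V/def2-TZVP//B3LYP-D3(BJ)/def2-SVP in the gas phase lies 1.8 kcal/mol under the calculated value and counts as a hit.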